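Notes to self on the double hydrogen transfer between `[NH2:8][CH:5](O)O` and `[CH2:9]=[N:2]N`.

Start with the ring. Six atoms take part: C5, H5, C9, N2, H8 and N8, and going round in that sequence closes the loop, with C5 joined to N8 inside one molecule and C9 joined to N2 inside the other. The labelled reaction is `O[CH:5](O)[NH2:8].N[N:2]=[CH2:9]>>O[C:5](O)=[NH:8].N[NH:2][CH3:9]`. In `O[CH:5](O)[NH2:8]` the carbon C5 carries two hydroxyl groups, the hydrogen H5 and the amino nitrogen N8, which in turn carries H8. In `N[N:2]=[CH2:9]` the methylene carbon C9 is doubly bonded to N2, and N2 carries an amino group.

Reading the bond changes off the drawings: C5-H5 breaks and H5-C9 forms, which moves H5 from carbon to carbon. N8-H8 breaks and H8-N2 forms, which moves H8 from nitrogen to nitrogen. Between the two transfers, C5-N8 rises to a double bond and C9-N2 drops to a single bond. The products are `N=C(O)O` and `CNN`. Two hydrogens leave one molecule and land on the double bond of the other, nothing else is touched.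

Questions to carry along the path. Where in the stretch of bond change does the transition state lie? How high is it? Do the four bonds to hydrogen change in one go or in separate stages? At the top, which of the two hydrogens has come further across?

Conventions, so that I do not mix things up when I reread this: the bond orders are of Wiberg's kind, in the IAO basis, and unless something else is named, an energy here is an electronic energy at B3LYP-D3(BJ)/def2-SVP in the gas phase, and a barrier is counted from the complex of the two partners.

On the staging question, along the path the bonds change in one stage. For the location of the top, the transition state comes at 50% of the stretch of the path in which the bonds change, and judged by how far the bond changes have come, the transition state is central.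

Now look at the ring at that point. The thing to check is where each hydrogen stands between the atom it leaves and the atom it goes to, H5 between C5 and C9, H8 between N8 and N2. The calculation gives it so: at 50% of the stretch of the path in which the bonds change the electronic energy at B3LYP-D3(BJ)/def2-SVP in the gas phase is 45.6 kcal/mol above the complex of the two partners, with H5-C9 at 1.30 Å (bond order 0.56), H8-N2 at 1.39 Å (0.36), C5-H5 at 1.47 Å (0.36), N8-H8 at 1.20 Å (0.55).

Comparing the two transfers at the top, H5-C9 is further along than H8-N2 at the transition state, and C5-H5 is further along than N8-H8 at the transition state. Within the nitrogen-to-nitrogen transfer itself, at the transition state, N8-H8 and H8-N2 are about equally far along.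

For the height, the calculation gives a 45.6 kcal/mol barrier in electronic energy above the complex of the two partners at B3LYP-D3(BJ)/def2-SVP in the gas phase. Single points on the same geometries give a 51.6 kcal/mol barrier in electronic energy above the complex of the two partners at ωB97M-V/def2-TZVP//B3LYP-D3(BJ)/def2-SVP in the gas phase.

Then on to the product end. What to look at there is how each hydrogen sits on its new atom, what remains of the contact with the old one, and where the energy stands against the starting complex. The calculation places it as follows: at 99% of the stretch of the path in which the bonds change the electronic energy at B3LYP-D3(BJ)/def2-SVP in the gas phase is 11.6 kcal/mol above the complex of the two partners, with H5-C9 at 1.11 Å (bond order 0.92), H8-N2 at 1.02 Å (0.83), C5-H5 at 2.02 Å (0.03), N8-H8 at 1.77 Å (0.09).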